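Start with the groups that flank each axis. In `[cH:1]1[c:3]([n:2](c(c1CN1CCN(C)CC1)C)-[c:5]1ccc(F)cc1)-[c:9]1[c:8]([Cl:7])ccc[cH:6]1` (case A), a chlorophenyl ring sits on C3 of a pyrrole, and the pyrrole nitrogen N2 carries a fluorophenyl ring through N2-C5. Of the four atoms beside the axis of case A, C8 bears a chlorine, C6 bears a hydrogen, N2 bears an aryl ring and C1 bears a hydrogen. In `Cl[c:14]1cc(c[cH:16][c:12]1-[n:17]1[c:15](-[c:10]2ccc(cc2)Cl)nc([cH:11]1)C(O)=O)Cl` (case B), a dichlorophenyl ring sits on the imidazole nitrogen N17 through N17-C12, and C15 carries a chlorophenyl ring through C15-C10. Of the four atoms beside the axis of case B, C11 bears a hydrogen, C15 bears an aryl ring, C16 bears a hydrogen and C14 bears a chlorine. Both drawings join a benzene ring to a five-membered aromatic ring. The axes differ in their atoms: C9-C3 joins carbon to carbon, whereas N17-C12 joins carbon to nitrogen. The aryl neighbour stands on nitrogen in case A and on carbon in case B, and the benzene ring of case B holds a second chlorine, opposite C12. These molecules differ in more than the groups next to the axis. Case A holds a methyl group and a methylene arm ending in a methylpiperazine on its pyrrole, and case B holds a carboxylic acid on its imidazole. The step, each time, is the passage of two joined aromatic rings through a common plane. The calculation supplies each step from start to end. Both energies and geometries are those of a neural network potential named OrbMol v2. Now the passage itself. Going through the plane brings C8 of case A past C1 and C6 past N2. In the flat form of case B C15 lines up with C16, and C11 with C14. Read against the neighbours above, each passage sets the chlorine-bearing atom against a hydrogen-bearing atom, and the aryl-bearing atom against a hydrogen-bearing atom, in both molecules. The geometry of case A comes first. At the top the twist about C9-C3 of case A comes to 1°; it is about 60° at the outset and about 55° at the finish. Where C8 of case A passes C1, Cl7···H1 closes to 2.38 Å at the top. The group joined through N2-C5 of case A turns as well. The geometry of case B follows in the same order. The twist about N17-C12 of case B goes from about 70° at the outset to 0° at the top and to about 70° at the finish. Where C15 of case B passes C16, the nearest approach is C10···H16 at 2.15 Å. C15-C10 of case B turns as well on the way. Both accounts describe a single passage. One way over the top was computed for each molecule, and others may exist. The energies come last. Energies are gas-phase electronic energy, measured from the first minimum. The two profiles contain a saddle point 8.2 kcal/mol above the start for case A and a barrier of 14.6 kcal/mol for case B. One starting conformer of each molecule was followed. The end of case A lies at 0.4 kcal/mol against the start, which counts as level. The end of case B lies at 0.0 kcal/mol against the start, which counts as level. Which molecule has the higher barrier? Case B has the higher barrier, 6.4 kcal/mol above that of case A. The figures here belong to one calculated surface for both molecules. The potential imitates ωB97M-V with def2-TZVPD.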